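In the step `[Pd+:4]([c:2]1[nH]c(N2[C@@H](c3c(F)cccc3F)SCC2=S)cc1)(<-[P:5](c1ccccc1)(c1ccccc1)c1ccccc1)<-[OH:1][B-:6](O)([c:3]1ccc(F)cc1)O>>[Pd:4](<-[P:5](c1ccccc1)(c1ccccc1)c1ccccc1)([c:3]1ccc(cc1)F)([c:2]1ccc(N2C(CS[C@@H]2c2c(cccc2F)F)=S)[nH]1)<-[OH:1][B:6](O)O`, Pd4-C3 forms and C3-B6 breaks. The step is an aryl transfer from boron to palladium (a transmetalation). At the start Pd4 holds C2 of a pyrrole ring, P5 and O1. The pyrrole ring keeps its nitrogen-hydrogen group, and its other carbon beside that nitrogen carries the nitrogen of a saturated sulfur-containing ring. That ring bears a thione group and, on a stereogenic carbon between its nitrogen and sulfur, a difluorophenyl group. P5 belongs to triphenylphosphine. B6 carries O1, hydroxy groups and C3 of a fluorophenyl ring, with the fluorine on the ring carbon opposite C3. This fluorophenyl ring is the group that moves. O1 links boron to palladium on both sides of the arrow, and in the end drawing B6 holds only its oxygens. Behind both geometries and energies stands the neural network potential OrbMol v2. Does C3 touch the metal before it leaves boron? The drawing leaves it out, but C3 bridges B6 and Pd4 from the start. At the outset Pd4-C3 is 2.32 Å, at the top 2.14 Å, at the finish 2.03 Å. At the outset C3-B6 is 1.66 Å, at the top 2.00 Å. At the top the sum of the three oxygen-boron-oxygen angles at B6 comes to 341°; it is 329° at the outset and 360° at the finish. What arrangement does the metal adopt as the aryl group crosses? At the top the four atoms on Pd4 pair off, C3 across from P5 and O1 across from C2. At the top the angle P5-Pd4-C3 is 179°, at the finish 177°. Pd4-P5 comes to 2.30 Å at the top, against 2.23 Å at the outset and 2.37 Å at the finish. Does O1 keep its place on the metal during the transfer? Pd4-O1 is 2.11 Å at the outset and 2.14 Å at the top. The potential mimics ωB97M-V with def2-TZVPD. The energies of these points complete the account. Gas-phase electronic energy is meant, measured from the starting minimum. The path from start to end crosses a saddle point 12.9 kcal/mol above the start. The barrier comes from one initial conformer. End minus start is -0.6 kcal/mol, too little to call one the lower. The other steps of the cycle were left out.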